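`C[Si](C)(C)[C:8](=[CH2:5])[CH-:1][N+:4]#[C:3]C`

A trimethylsilyl group sits on C8, a methyl group sits on C3, C1 carries one hydrogen and C5 carries two: `C[Si](C)(C)[C:8](=[CH2:5])[CH-:1][N+:4]#[C:3]C>>C[Si](C)(C)[C:8]1=[CH:1][N:4]=[C:3](C)[CH2:5]1`.

The step drawn here, read from left to right, is a 1,5-electrocyclisation of a C-vinyl nitrile ylide.

What does the reactant hold? It is an open chain of five atoms, in the sequence C5, C8, C1, N4, C3. C5 is a methylene end, joined to C8 by a double bond. C8 bears the trimethylsilyl group and is joined to C1 by a single bond. C1 carries the formal negative charge and N4 the formal positive charge. N4 is joined to C3 by a triple bond, and the methyl group on C3 closes the chain at that end.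

Which atoms meet? The two ends of the chain do: C5 and C3. C3-C5 forms, and it is the one new bond of the step. No bond breaks, and no atom enters or leaves, which makes reactant and product isomers.

What happens to the bonds between those two ends? C8-C5 drops to a single bond. C1-C8 rises to a double bond. C3-N4 drops from a triple to a double bond. C1-N4 is drawn as a single bond on both sides of the arrow, and the drawing gives it no change.

What is new in the product? It is a neutral molecule with a five-membered ring, and both formal charges are gone. The methylene group C5 now stands in the ring between C3 and C8. C3 keeps its methyl group, and C8 keeps its trimethylsilyl group.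

In this class one molecule passes through the saddle point; level, geometries and harmonic frequencies: B3LYP-D3(BJ)/def2-SVP; an ideal gas, 298.15 K, 1 atm; barriers count from the reactant at its lowest located minimum. From electronic to Gibbs free energy a barrier adds three changes: zero-point energy, thermal enthalpy, and entropy times minus the temperature. This reaction's barrier: 13.4 kcal/mol in electronic energy, 12.6 kcal/mol in free energy; the correction is -0.8 kcal/mol. 66 reactions counted for the class: a median correction of +0.7 kcal/mol, four in five between -0.2 kcal/mol and +1.0 kcal/mol; here it lies under that range. Adding 0.7 kcal/mol to the electronic barrier of each of these reactions gave the one in free energy to within 0.9 kcal/mol in at least four cases in five: the margin to keep. Here: 13.4 kcal/mol plus 0.7 kcal/mol makes 14.1 kcal/mol, against 12.6 kcal/mol computed: 1.5 kcal/mol apart, outside the margin.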